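Which groups sit on the reacting atoms? The reaction as drawn is `CN(C)C(=O)C[N+:5]([B-:4](F)(F)[CH2:3][CH:6]=[CH2:7])=[CH2:2]>>CN(C)C(=O)C[N:5]([B:4](F)F)[CH2:2][CH2:7][CH:6]=[CH2:3]`.

The step drawn here, read from left to right, is a transfer of the allyl group from boron to the imine carbon within the adduct of an allylborane with an imine, over a ring of six, giving an aminoborane.

In the adduct, N5 bears a positive formal charge. It is double-bonded to the methylene end C2, and it also carries B4 and a methylene group that links it to the dimethylamide group. B4 bears a negative formal charge and two fluorines, and its remaining bond goes to C3. C3 is a methylene carbon joined to C6, and C6 is joined by a double bond to the methylene end C7.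

Which bonds change? C7-C2 forms, joining the allyl end to the imine carbon. C3-B4 breaks. C6-C3 rises to a double bond, while C7-C6 drops to a single bond, and N5-C2 drops to a single bond as well.

Which atoms make up the ring? At the saddle point, the reacting atoms C2, N5, B4, C3, C6 and C7 form a ring of six atoms in a boat shape.

What is new in the product? A chain now runs from N5 through C2 and C7 to C6 and ends in the methylene end C3. B4 bears two fluorines and N5, and neither B4 nor N5 has a formal charge.

The class here is one where one molecule passes through the saddle point; the barriers stand above the reactant at its lowest located minimum, and B3LYP-D3(BJ)/def2-SVP supplied energies, geometries and harmonic frequencies, for an ideal gas at 298.15 K and 1 atm.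

A free energy of activation holds more than the electronic barrier: the changes in zero-point energy and thermal enthalpy, and the entropy change times minus the temperature.

For this step the calculation gives 11.1 kcal/mol in electronic energy and 12.0 kcal/mol in free energy: its correction is +0.9 kcal/mol.

Taken alone the entropy term amounts to +1.6 kcal/mol; with one molecule, translation is kept and rotation nearly so, and what changes is vibration.

With 192 of the class's steps counted the median correction is +1.6 kcal/mol; four in five range from +1.0 kcal/mol to +2.4 kcal/mol; the step told here lies under that range.

Add 1.6 kcal/mol to a further step's electronic barrier to estimate its barrier in free energy; of the class's counted steps at least four in five lay within the margin, 0.8 kcal/mol.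

For this step the sum is 12.7 kcal/mol, the computed barrier 12.0 kcal/mol: a gap of 0.7 kcal/mol, inside the margin; the margin is the longer of that range's two sides from the median, so a step beyond the end nearer the median can still lie inside it.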